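Which bonds have to be made, and which undone, in `C[c:11]1[n:2][cH:3][cH:6][n:10][n:7]1.C[Se][CH:1]=[CH2:9]>>C[Se][C@@H:1]1[C@H:6]2[CH:3]=[N:2][C@:11](C)([N:7]=[N:10]2)[CH2:9]1`?

As drawn, from left to right, this step is a Diels-Alder reaction of an azine with an alkene.

The azine is a six-membered ring of three nitrogens and three carbons, with a methyl group on one ring carbon and a hydrogen on each of the other two. The alkene is methyl vinyl selenide, a carbon-carbon double bond with a methylseleno group on one end. Two bonds form: C11-C9 and C6-C1. C11 is the ring carbon with the methyl group, set between N2 and N7. C6 is a ring carbon with one hydrogen, set between C3 and N10. C9 is the bare methylene end of the alkene, and C1 is the end with the methylseleno group and one hydrogen. No drawn bond is gone altogether. C9-C1 drops to a single bond. In the old ring, C11-N7, N10-C6, C11-N2 and C3-C6 each drop to a single bond, and N7-N10 and N2-C3 each rise to a double bond. The product is a cage with C11 and C6 as bridgeheads, linked by three bridges of two atoms each. On the product side, C11 bears the methyl group, N2, N7 and C9, and C6 bears its hydrogen, C3, N10 and C1.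

A reaction energy is the difference between the separate, relaxed molecules of the two sides; the two levels differ in how the energy is computed, not in the structures: the geometries are those of B3LYP-D3(BJ)/def2-SVP; electronic energies in the gas phase are used throughout. This step's reaction energy reads -14.2 kcal/mol at M06-2X/def2-TZVP and -17.5 kcal/mol at ωB97M-V/def2-TZVP: the reaction energy shifts by -3.3 kcal/mol. In this class, with 586 steps counted, the shift has a median of -3.1 kcal/mol, eight of ten from -3.7 kcal/mol to -2.6 kcal/mol; this step is among those counted and lies inside that span. As to a further step of the class, take 3.1 kcal/mol off the value at M06-2X/def2-TZVP, and the result estimates that step's reaction energy at ωB97M-V/def2-TZVP; 0.6 kcal/mol is the margin, as far as that span reaches from the median; it is the shift's spread that the margin measures: how near either level comes to the true value is another matter. Worked on this step, -14.2 kcal/mol less 3.1 kcal/mol makes -17.3 kcal/mol, against -17.5 kcal/mol at ωB97M-V/def2-TZVP; the difference, 0.2 kcal/mol, is inside the margin.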